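Read the drawing first: `C[N:9]=[N+:5]=[N-:3].N#CC[C:7]1=[CH:2]CCCC1>>C[N:9]1[N:5]=[N:3][C@@:7]2(CC#N)CCCC[C@@H:2]12`. On the azide, a methyl group sits on N9, N5 carries the plus charge, and N3 carries the minus charge and no group at all. The double bond lies in a six-membered ring. C7 bears the cyanomethyl group and C2 bears one hydrogen. N9-C2 forms and N3-C7 forms, which closes a five-membered ring of N9, N5, N3, C7 and C2. C2-C7 drops to a single bond, and N9-N5 drops to a single bond.

The step drawn here, read from left to right, is a 1,3-dipolar cycloaddition of an azide to an alkene.

The forecaster reasoned that the alkene was not activated. One saturated carbon should insulate the double bond from the cyano group, and that group would withdraw only weakly. A trisubstituted cyclic alkene should also be harder to approach than a simple terminal olefin. The forecaster argued that both points would push the barrier above that of the bare azide-ethylene addition. It thought that an uneven transition state with more bonding at C2 would keep the climb from going too far.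

For the overall energy, the forecaster reasoned that trading two pi bonds for two new carbon-nitrogen single bonds would pay well. Three things should trim that gain: the quaternary centre at C7, the ring fusion and the lost substituted double bond. The forecaster expected a downhill step of reduced size.

The setting, unless another is named: electronic energy, ωB97M-V/def2-TZVP//B3LYP-D3(BJ)/def2-SVP, the gas phase, with a barrier measured from the separated molecules.

The climb to the saddle point comes out as a barrier of 19.9 kcal/mol in electronic energy above the separated molecules at ωB97M-V/def2-TZVP//B3LYP-D3(BJ)/def2-SVP in the gas phase. The blind forecast of 24.5 kcal/mol for the barrier in electronic energy above the separated molecules at ωB97M-V/def2-TZVP//B3LYP-D3(BJ)/def2-SVP in the gas phase was 4.6 kcal/mol too high.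

Now for the choice of method: keeping the structures of the saddle point and of the minima on both sides as B3LYP-D3(BJ)/def2-SVP gave them, the barrier in electronic energy above the separated molecules in the gas phase is 13.4 kcal/mol at B3LYP-D3(BJ)/def2-SVP, 12.7 kcal/mol at B3LYP-D3(BJ)/6-31G(d), 18.4 kcal/mol at M06-2X/6-311+G(d,p), 16.9 kcal/mol at M06-2X/6-31G(d) and 19.9 kcal/mol at ωB97M-V/def2-TZVP. Each of these can be held against the method that made the geometries. Starting with the closest case, with B3LYP-D3(BJ)/def2-SVP as the reference, B3LYP-D3(BJ)/6-31G(d)//B3LYP-D3(BJ)/def2-SVP moves the barrier, counted from the separated molecules, by no more than 0.7 kcal/mol, in electronic energy in the gas phase: the two values count as about the same. Next, with B3LYP-D3(BJ)/def2-SVP as the reference, M06-2X/6-31G(d)//B3LYP-D3(BJ)/def2-SVP gives a barrier, counted from the separated molecules, that is 3.5 kcal/mol higher, in electronic energy in the gas phase. Last in this line, with B3LYP-D3(BJ)/def2-SVP as the reference, M06-2X/6-311+G(d,p)//B3LYP-D3(BJ)/def2-SVP gives a barrier, counted from the separated molecules, that is 5.0 kcal/mol higher, in electronic energy in the gas phase.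

For one solvent, the barrier, counted from the separated molecules, rises by 3.1 kcal/mol on the way from the gas phase into a conductor-like polarizable continuum model of acetonitrile, at B3LYP-D3(BJ)/def2-SVP, in electronic energy, and the barrier, counted from the separated molecules, rises by 2.0 kcal/mol on the way from the gas phase into the SMD (solvation model based on density) continuum model of acetonitrile, at B3LYP-D3(BJ)/def2-SVP, in electronic energy. For the other, the barrier, counted from the separated molecules, rises by 1.7 kcal/mol on the way from the gas phase into a conductor-like polarizable continuum model of toluene, at B3LYP-D3(BJ)/def2-SVP, in electronic energy, and the barrier, counted from the separated molecules, moves by 0.6 kcal/mol on the way from the gas phase into the SMD (solvation model based on density) continuum model of toluene, at B3LYP-D3(BJ)/def2-SVP, in electronic energy: the two values count as about the same.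

That leaves the fused product at the end of the path. The step has a -23.5 kcal/mol reaction energy in electronic energy between the minima at the two ends of the path at ωB97M-V/def2-TZVP//B3LYP-D3(BJ)/def2-SVP in the gas phase. The path also shows a -18.3 kcal/mol reaction energy in electronic energy between the minima at the two ends of the path at B3LYP-D3(BJ)/def2-SVP in the gas phase. The molecules show a -32.8 kcal/mol reaction energy in electronic energy between the separate, relaxed molecules of the two sides at ωB97M-V/def2-TZVP//B3LYP-D3(BJ)/def2-SVP in the gas phase. The blind forecast of -25.0 kcal/mol for the reaction energy in electronic energy between the separate, relaxed molecules of the two sides at ωB97M-V/def2-TZVP//B3LYP-D3(BJ)/def2-SVP in the gas phase was 7.8 kcal/mol too high.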